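Student: Which bonds have to change in this step, and what sits at the atoms that carry them?

Tutor: Take `COC(=O)[C:1]1=[C:3](OC(F)(F)F)[O:4][C:8](=[O:5])[C:7]1=[O:2]>>COC(=O)[C:1]([C:3](OC(F)(F)F)=[O:4])=[C:7]=[O:2].[C-:8]#[O+:5]`: O4-C8 and C8-C7 have to break, and no new bond has to be made between atoms that were apart. As drawn, from left to right, this step is a loss of carbon monoxide from a furan-2,3-dione to an alpha-oxoketene.

The reactant is a five-membered ring of C1, C3, O4, C8 and C7. C8 is bonded to O4 and C7 in the ring and carries O5 by a double bond. C7 is a ring carbonyl carbon too, with O2 as its oxygen, and it stands between C8 and C1. Both breaking bonds end at C8, and C8 leaves the ring with O5 as carbon monoxide. C8-O5 is double in the ring and triple in carbon monoxide, where C8 bears a formal negative charge and O5 a formal positive one.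

C1 and C3 share a double bond in the ring. C1 carries the methyl ester group, C3 carries a trifluoromethoxy group, and O4 is the ring oxygen on C3. O4-C3 rises to a double bond, and C3 becomes the carbonyl carbon of a trifluoromethyl ester. C1-C3 drops to a single bond. C7-C1 rises to a double bond, and C7 in the open-chain product has two double bonds, one to C1 and one to O2: this is the ketene carbon. C1 in that product is bonded to three carbons: C7, C3 and the carbonyl carbon of the methyl ester.

All barriers rest on electronic energies from B3LYP-D3(BJ)/def2-SVP; the structures are the gas-phase ones throughout, and a solvent model is laid on them in single-point calculations; each barrier stands above the reactant at its lowest located minimum. This step's barrier is 17.0 kcal/mol in the gas phase and 19.3 kcal/mol in a conductor-like polarizable continuum model of acetonitrile: a change of +2.3 kcal/mol. Across the 368 steps counted in this class, the median of the shifts is +3.1 kcal/mol, and +1.8 kcal/mol to +3.7 kcal/mol is the span of eight in ten; this step belongs to those counted and lies within that span. As for a further step of this class, to get the barrier in the conductor-like model of acetonitrile, add 3.1 kcal/mol to the one in the gas phase, the margin being 1.3 kcal/mol (so far does the span reach from its median); the margin is as wide as the shift scatters in the class and says nothing of a model's accuracy. Taking this step as the case, 17.0 kcal/mol plus 3.1 kcal/mol is 20.1 kcal/mol; the calculation in the conductor-like model of acetonitrile gives 19.3 kcal/mol, so that 0.8 kcal/mol lies between the two, inside the margin; the barrier in the gas phase, left as it is, lies 2.3 kcal/mol from the value computed in the conductor-like model of acetonitrile.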